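The question: for the step `C=C[N:6]=[N+:7]=[N-:8].Brc1ccc([C:3]#[CH:9])cc1>>C=C[n:6]1[n:7][n:8][cH:9][c:3]1-c1ccc(Br)cc1`, how high is the barrier, how long are the two forming bonds at the transition state, and what does that transition state look like?

The forecaster could see the two structures, the bonds that change, the level and the medium; it could see no number of the calculation. The step drawn here, read from left to right, is a 1,3-dipolar cycloaddition of an azide to an alkyne. Partner A is `C=C[N:6]=[N+:7]=[N-:8]`, which bears N6, N7 and N8, and partner B is `[CH:9]#[C:3]c1ccc(Br)cc1`, which bears C3 and C9. As drawn, N6 carries the vinyl group, C3 carries the para-bromophenyl group and C9 carries a hydrogen. Two bonds form, N6-C3 and N8-C9. The product is drawn with a five-membered ring of three nitrogens and two carbons.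

The forecaster reasoned that the vinyl group on N6 would slightly lower the frontier orbital gap of the dipole. It reasoned that the para-bromophenyl group would stabilise developing charge at C3. It expected these two effects to shave a little off the barrier. It argued that the substituted ends of both partners would have to approach each other at a cost in energy. It judged the balance of these effects to give one figure for the barrier.

For the lengths, the forecaster mistook N8 for the more nucleophilic end of the dipole, which in an azide is the substituted nitrogen, here N6, and reasoned that C9 would be the more electrophilic end of the alkyne. It expected N8-C9 to be somewhat more advanced; it expected N6-C3 to lag between the substituted ends. The forecaster reasoned that both distances would stay long compared with the final ring bonds. It also expected a strongly exothermic step, and it concluded that the transition state would be early.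

Now the geometry. The calculation finds N6-C3 measuring 2.27 Å at the transition state. The forecast of 2.30 Å for N6-C3 was 0.03 Å too long, which counts as a hit. For the other forming bond it has N8-C9 measuring 2.10 Å. The forecast of 2.15 Å for N8-C9 was 0.05 Å too long, which counts as a hit. The closed ring has N6-C3 measuring 1.38 Å at the product end of the path and N8-C9 measuring 1.36 Å. The path has a single stage.

Next, the bonding at the saddle point. By bond order is meant the Wiberg bond order in the IAO basis, by charge the IAO charge, at B3LYP-D3(BJ)/def2-SVP. In these terms the structure shows an N6-C3 bond order of 0.23 at the transition state and an N8-C9 bond order of 0.34. Among the bonds already present stand a C3-C9 bond order of 2.49 and an N7-N8 bond order of 2.11. N6-C3 has made 19% of its change in bond order, and N8-C9 has made 25% of its change in bond order. On average the two forming bonds stand at 22% of their change in bond order. The blind forecast that the transition state would be early holds: this is an early transition state.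

That leaves the energies. The level is ωB97M-V/def2-TZVP//B3LYP-D3(BJ)/def2-SVP in the gas phase, the energies are given in electronic energy and a barrier is counted from the separated molecules, unless something else is named. Of the two frontier pairings, the gap from the HOMO of partner A to the LUMO of partner B at B3LYP-D3(BJ)/def2-SVP, 5.3 eV, and the gap from the HOMO of partner B to the LUMO of partner A at B3LYP-D3(BJ)/def2-SVP, 5.4 eV, are about the same. Between the two sides of the step the calculation has a -70.6 kcal/mol reaction energy at ωB97M-V/def2-TZVP//B3LYP-D3(BJ)/def2-SVP in the gas phase, in electronic energy, between the separate, relaxed molecules of the two sides. For the cost of reaching the saddle point, the electronic distortion energy of partner B at B3LYP-D3(BJ)/def2-SVP in the gas phase, 7.9 kcal/mol, is smaller than that of partner A, 19.1 kcal/mol. The 19.1 kcal/mol of electronic energy to distort partner A, the 7.9 kcal/mol of electronic energy to distort partner B and the electronic interaction energy of -13.5 kcal/mol between them add up to the barrier of 13.5 kcal/mol in electronic energy above the separated molecules at B3LYP-D3(BJ)/def2-SVP in the gas phase. For the climb itself the calculation gives a 19.9 kcal/mol barrier at ωB97M-V/def2-TZVP//B3LYP-D3(BJ)/def2-SVP in the gas phase, in electronic energy, above the separated molecules. The blind forecast of 25.0 kcal/mol for the barrier in electronic energy above the separated molecules at ωB97M-V/def2-TZVP//B3LYP-D3(BJ)/def2-SVP in the gas phase was 5.1 kcal/mol too high.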